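`C=[CH:8][CH:5](O)[CH:1](C)[NH:6]N`

Reading the drawing: C1 carries a methyl group and N6, C5 carries a hydroxyl group, and C8 is the inner carbon of a vinyl group sitting on C5. N6 in turn carries an amino group. C1 and C5 are neighbours, so the hydroxyl group stands next to the carbon that holds the nitrogen. The reaction as drawn: `C=[CH:8][CH:5](O)[CH:1](C)[NH:6]N>>C/[CH:1]=[CH:5]\O.C=[CH:8][NH:6]N`. Across the arrow, N6-C8 forms, C5-C8 breaks, C1-N6 breaks, and C5-C1 rises to a double bond. C1, C5, C8 and N6 make up a ring of four atoms at the transition state.

The forecaster reasoned that such a four-centre fragmentation would be very costly because the orbitals could not stay in phase in a square arrangement. It reasoned that polarity would relieve this cost only in part. The forecaster argued that stretching C1-N6 would build a cation at C1, braced by the methyl group and the neighbouring oxygen, with negative charge on the nitrogen. From this the forecaster expected C1-N6 to change earliest, and that N6 would swing onto C8 only once that charge separation had developed. The path was expected to run in two stages: the polar loosening of C1-N6, then the nitrogen transfer with cleavage of C5-C8. The forecaster reasoned that the exchange of sigma bonds for pi bonds would make the step uphill, so the transition state should lie late.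

Now the path itself. Unless something else is named, an energy here is an electronic energy at B3LYP-D3(BJ)/def2-SVP in the gas phase, and a barrier is counted from the minimum at the reactant end of the path. Charges are IAO charges and bond orders are Wiberg bond orders in the IAO basis. Three bonds to track from here: the new one, N6-C8, and the old ones, C5-C8 and C1-N6. Take N6 and C8, the pair that must bond: 1% into the stretch of the path in which the bonds change, the electronic energy at B3LYP-D3(BJ)/def2-SVP in the gas phase stands at 24.2 kcal/mol above the minimum at the reactant end of the path; N6-C8 is 2.11 Å long (bond order 0.15), C5-C8 is 1.54 Å long (0.98), C1-N6 is 1.46 Å long (0.99).

Do the bonds change together or one after the other? The blind forecast that C1-N6 would change before N6-C8 along the path does not hold: along the path N6-C8 changes before C1-N6. N6-C8 is half changed at 28% of the stretch of the path in which the bonds change, C1-N6 is half changed at 49% of that stretch, and C5-C8 is half changed at 63% of that stretch. Along the path C5-C8 lags behind N6-C8.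

And how many stages does the path have? The blind forecast that the path would run in two stages does not hold: the path runs in one stage.

Where does the transition state lie? The transition state lies at 50% of the stretch of the path in which the bonds change. The blind forecast that the transition state would be late does not hold: the three forming and breaking bonds have made 51% of their change in bond order at the transition state, on average: by that measure (under 40% early, over 60% late) it is central; where it lies on the way, in per cent of the stretch, is another measure. At the transition state, N6-C8 is further along than C5-C8, and C1-N6 is further along than C5-C8 at the transition state.

How high does it stand? The calculation gives a barrier in electronic energy above the minimum at the reactant end of the path at ωB97M-V/def2-TZVP//B3LYP-D3(BJ)/def2-SVP in the gas phase that comes to 83.9 kcal/mol. Beside it stands a barrier in electronic energy above the minimum at the reactant end of the path at B3LYP-D3(BJ)/def2-SVP in the gas phase that comes to 77.3 kcal/mol. The blind forecast of 60.0 kcal/mol for the barrier in electronic energy above the minimum at the reactant end of the path at B3LYP-D3(BJ)/def2-SVP in the gas phase came out 17.3 kcal/mol too low.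

Now C5, C8 and N6 once more, at the far side of the saddle: 100% into the stretch of the path in which the bonds change, the electronic energy at B3LYP-D3(BJ)/def2-SVP in the gas phase stands at 31.2 kcal/mol above the minimum at the reactant end of the path; N6-C8 is 1.41 Å long (bond order 1.09), C5-C8 is 2.55 Å long (0.02), C1-N6 is 2.55 Å long (0.02). The point at 100% of that stretch is not the path's end: its energy stands 27.9 kcal/mol above the minimum at the product end of the path. The step has a reaction energy of 3.3 kcal/mol in electronic energy between the minima at the two ends of the path at B3LYP-D3(BJ)/def2-SVP in the gas phase.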